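What happens to the bonds of this small open-chain molecule when it closes into a ring, and how high is the barrier to that step?

Let us take it from the drawing: `N=[C:4]=[CH:6][CH:9]=[CH2:5]>>[H]/N=[C:4]1\[CH:6]=[CH:9][CH2:5]1`.

A carbon-carbon bond forms, a carbon-carbon single bond becomes a double bond and two carbon-carbon double bonds become single bonds: this step and the other members of its class, steps that start from one molecule, taken from a public data set and computed anew, share this pattern of bonds.

For the class it counts which bonds change and which of them share an atom, nothing else in the molecule; no member has more than 10 non-hydrogen atoms.

Start with what sits at the reacting atoms. The reactant is a ketenimine with a vinyl group on its carbon end. C4 is the central carbon of the cumulated unit: it has a double bond to nitrogen, which carries one hydrogen, a double bond to C6, and no hydrogen of its own. C6 carries one hydrogen and is joined by a single bond to C9. C9 also carries one hydrogen and has a double bond to C5, a methylene end with two hydrogens. Nitrogen is the only atom in the molecule besides carbon and hydrogen, and no formal charge is drawn.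

C5-C4 forms, joining the methylene end to the central carbon. C6-C4 drops to a single bond, C6-C9 rises to a double bond, and C9-C5 drops to a single bond. The product is a ring of four carbon atoms whose one double bond lies between C6 and C9; C4 now bears the imine nitrogen outside the ring and has C5 as a new neighbour.

On geometries from B3LYP-D3(BJ)/def2-SVP throughout: electronic energies in the gas phase, with barriers from the minimum at the reactant end of the path.

This step's barrier is 37.4 kcal/mol at M06-2X/def2-TZVP and 36.2 kcal/mol at ωB97M-V/def2-TZVP: it moves by -1.2 kcal/mol.

Among the 388 steps of its class computed alike the median move is -1.5 kcal/mol; between -1.9 kcal/mol and -1.1 kcal/mol lie eight of ten: this step lies inside that span.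

To estimate the barrier at ωB97M-V/def2-TZVP of a next step computed alike, take its barrier at M06-2X/def2-TZVP, add the median of the class and keep 0.4 kcal/mol as allowance; eight of ten or more of the counted steps lay inside.

This step's own barriers, 37.4 kcal/mol at M06-2X/def2-TZVP and 36.2 kcal/mol at ωB97M-V/def2-TZVP, differ by 1.2 kcal/mol; once the median is added the distance is 0.3 kcal/mol (the sum: 35.9 kcal/mol): within the allowance.

The 388 steps counted include this step.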